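`F[C:7]([CH:9]=[CH2:4])=[CH2:8].CN(C)C(=O)[CH:6]=[CH2:3]`

Student: When the group on C7 of this diene changes from one member to the next, what changes along with the barrier?

Tutor: Start with the ring of atoms in which the bonds change. Take the reaction `F[C:7]([CH:9]=[CH2:4])=[CH2:8].CN(C)C(=O)[CH:6]=[CH2:3]>>CN(C)C(=O)[C@H:6]1[CH2:4][CH:9]=[C:7](F)[CH2:8][CH2:3]1` as the model. At the transition state the reacting atoms form a ring of six: C4, C9, C7 and C8 from the diene, with C3 and C6 from the alkene `[CH2:3]=[CH:6]C(=O)N(C)C`. Walk round it once. C4 is bound to C9, C9 to C7 and C7 to C8, and C3 is bound to C6, which carries the dimethylamide group. Two new bonds form, C4-C6 and C8-C3, and they close the ring. C9-C7 rises to a double bond. C4-C9, C7-C8 and C6-C3 each drop to a single bond. No bond breaks in the drawn change, and all five members make these same changes with the same alkene.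

Now, what differs? One group, and it stands on C7, a member of the reacting ring. C7 is bound directly to C8, one end of the new bond C8-C3. C4, the end of the other new bond, is reached from C7 through C9. The five dienes are `[CH2:4]=[CH:9][C:7](=[CH2:8])F` for the fluoro member, `[CH2:4]=[CH:9][C:7](=[CH2:8])C(F)(F)F` for the trifluoromethyl member, `[CH2:4]=[CH:9][C:7](=[CH2:8])Cl` for the chloro member, `[CH2:4]=[CH:9][C:7](=[CH2:8])C` for the methyl member and `[CH2:4]=[CH:9][C:7](=[CH2:8])OC` for the methoxy member. Sort them by the atom that C7 holds and you get three groups as drawn: fluoro and chloro put a halogen there, trifluoromethyl and methyl put a carbon there, and methoxy puts an oxygen there. In each product the group stays on C7, which now shares its double bond with C9. Count along the product ring and C7 is three bonds from C6 whichever way round you go.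

That leaves a few open questions. How far has each new bond come at the transition state? How high is the barrier in each member? And which other quantity moves with that barrier?

Begin with the geometry, and with one convention: bond orders are Wiberg bond orders in the IAO basis, at B3LYP-D3(BJ)/def2-SVP. Take the fluoro member: C4-C6 at the transition state of the fluoro member, 2.47 Å, is longer than C8-C3, 2.07 Å. Counted by bond order, C4-C6 has made 27% of its change in bond order at the transition state of the fluoro member, and C8-C3 has made 45% of its change in bond order. Now turn to the methoxy member, where C8-C3 at the transition state of the methoxy member, 2.02 Å, is shorter than C4-C6, 2.52 Å. Its bond orders tell us that C4-C6 has made 25% of its change in bond order at the transition state of the methoxy member, and that C8-C3 has made 49% of its change in bond order. For the chloro member, at the transition state of the chloro member, C8-C3 is further along than C4-C6. The bond at C8 can be compared across the whole group: in rising order of the length of C8-C3 at the transition state: the methoxy member, 2.02 Å; the chloro member, 2.07 Å, and the fluoro member, 2.07 Å, and the methyl member, 2.07 Å, and the trifluoromethyl member, 2.08 Å, about the same. As for the place on the path, the transition state is early in all five members.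

Next comes the height of the climb, and for that we need the terms of the energies: the level is ωB97M-V/def2-TZVP//B3LYP-D3(BJ)/def2-SVP in the gas phase and the energies are given in electronic energy, unless something else is named; a barrier is counted from the separated molecules. The members are compared by their exo transition states, and the endo ones are left out. Set two members side by side to begin with: the barrier in electronic energy above the separated molecules at ωB97M-V/def2-TZVP//B3LYP-D3(BJ)/def2-SVP in the gas phase for the fluoro member, 16.7 kcal/mol, is higher than that for the trifluoromethyl member, 13.6 kcal/mol. Another pair joins them: the barrier in electronic energy above the separated molecules at ωB97M-V/def2-TZVP//B3LYP-D3(BJ)/def2-SVP in the gas phase for the chloro member, 15.4 kcal/mol, is lower than that for the methyl member, 17.1 kcal/mol. The methoxy member remains, and the calculation gives it a barrier for the methoxy member of 17.8 kcal/mol in electronic energy above the separated molecules at ωB97M-V/def2-TZVP//B3LYP-D3(BJ)/def2-SVP in the gas phase. Across all five there is a range of 4.2 kcal/mol between the lowest and the highest value of the barrier in electronic energy above the separated molecules at ωB97M-V/def2-TZVP//B3LYP-D3(BJ)/def2-SVP in the gas phase in the series.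

Take one candidate quantity at a time, beginning with the whole reaction. In every member the diene and the alkene end as one ring. What energy goes with that change for each group on C7? From the relaxed molecules on each side, the calculation arrives at this order: in rising order of the reaction energy in electronic energy between the separate, relaxed molecules of the two sides at ωB97M-V/def2-TZVP//B3LYP-D3(BJ)/def2-SVP in the gas phase: the trifluoromethyl member, -51.5 kcal/mol; the chloro member, -49.1 kcal/mol; the fluoro member, -47.9 kcal/mol, and the methoxy member, -47.8 kcal/mol, and the methyl member, -47.6 kcal/mol, about the same. Does the reaction energy go along with the barrier here?

Among the five members, in every pair that differs in both, the lower barrier in electronic energy above the separated molecules at ωB97M-V/def2-TZVP//B3LYP-D3(BJ)/def2-SVP in the gas phase goes with the lower reaction energy between the separate, relaxed molecules of the two sides; in one further pair the barrier differs though the reaction energy does not.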